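At the reactant end of the path stand two molecules, and the whole step can be written in one line: `N#CC[C:9](CC#N)=[O+:7][O-:6].C[NH:1]CCC#N>>C[N:1](CCC#N)[C:9](CC#N)(CC#N)[O:7][OH:6]`. Read the left side atom by atom. One molecule has a central carbon, C9, that carries two cyanomethyl groups and is drawn with a double bond to O7. O7 bears a formal positive charge and is joined to O6, which bears a formal negative charge. The other molecule has a nitrogen, N1, that carries a methyl group, a cyanoethyl chain and the hydrogen H1.

Now read the right side. N1 has lost H1 and is bonded to C9. The former H1 is bonded to O6, and O7 and O6 stay joined to each other. Two bonds form, C9-N1 and O6-H1. One bond breaks, N1-H1. C9-O7 drops to a single bond. The formal charges on O7 and O6 are gone, and the three cyano groups stand unchanged on both sides.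

As drawn, from left to right, this step is an addition of an N-H bond across a carbonyl oxide.

For the numbers from here on, unless something else is named, barriers are counted from the complex of the two partners and given in electronic energy, in the gas phase, at B3LYP-D3(BJ)/def2-SVP. The bond orders are of Wiberg's kind, in the IAO basis and the charges are IAO charges. The atoms to watch are C9 and N1, then O6 and H1. In the calculation, the point at 3% of the stretch of the path in which the bonds change has an electronic energy at B3LYP-D3(BJ)/def2-SVP in the gas phase of 2.0 kcal/mol above the complex of the two partners, with 2.50 Å for C9-N1 (bond order 0.12), 2.04 Å for O6-H1 (0.06), 1.03 Å for N1-H1 (0.85).

Where does the transition state lie? The transition state lies at 45% of the stretch of the path in which the bonds change. The bonds to read there are C9-N1, O6-H1 and N1-H1. Along the computed path, the point at 45% of the stretch of the path in which the bonds change has an electronic energy at B3LYP-D3(BJ)/def2-SVP in the gas phase of 4.0 kcal/mol above the complex of the two partners, with 2.08 Å for C9-N1 (bond order 0.38), 1.73 Å for O6-H1 (0.15), 1.06 Å for N1-H1 (0.76).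

How high is the climb to that transition state? The calculation gives a barrier of 4.0 kcal/mol at B3LYP-D3(BJ)/def2-SVP in the gas phase, in electronic energy, above the complex of the two partners. Beside it stands a barrier of 4.3 kcal/mol at ωB97M-V/def2-TZVP//B3LYP-D3(BJ)/def2-SVP in the gas phase, in electronic energy, above the complex of the two partners.

How far have the bond changes come at the transition state on average? Judged by how far the bond changes have come at the transition state, 22% on average (under 40% early, over 60% late), the transition state is early; the per cent of the stretch says where it lies on the way, which is another measure.

Which of the two new bonds has come further there, C9-N1 or O6-H1? At the transition state, C9-N1 is further along than O6-H1. And how does C9-N1 stand against the bond that breaks? C9-N1 is further along than N1-H1 at the transition state. And N1-H1 against O6-H1? N1-H1 and O6-H1 are about equally far along at the transition state.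

H1 passes from N1 to O6. Do O6-H1 and N1-H1 change together or one after the other? Along the path O6-H1 and N1-H1 change together. For the path as a whole, the path runs in two stages through a single transition state, with no minimum between them.

The path goes on beyond the point at 45% of the stretch of the path in which the bonds change: the energy there is still 34.8 kcal/mol above the minimum at the product end of the path. The step carries a reaction energy of -30.8 kcal/mol at B3LYP-D3(BJ)/def2-SVP in the gas phase, in electronic energy, between the minima at the two ends of the path.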